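`Fc1ccc([C:4]#[N+:5][O-:8])cc1.FC(F)(F)[C:2]#[CH:1]>>Fc1ccc(-[c:4]2[n:5][o:8][cH:1][c:2]2C(F)(F)F)cc1`

`Fc1ccc([C:4]#[N+:5][O-:8])cc1.Cl[C:2]#[CH:1]>>Fc1ccc(-[c:4]2[n:5][o:8][cH:1][c:2]2Cl)cc1`

Each of the two reactions drawn here, read from left to right, is a 1,3-dipolar cycloaddition of a nitrile oxide to an alkyne.

One change between the two drawings: the group on C2 of the alkyne. The trifluoromethyl member has a trifluoromethyl group there, `[CH:1]#[C:2]C(F)(F)F`; the chloro member has a chloro group, `[CH:1]#[C:2]Cl`. Note to self: the other partner is identical in both, the nitrile oxide `Fc1ccc([C:4]#[N+:5][O-:8])cc1`. Its chain runs from C4 through N5 to O8. C4 is triple-bonded to N5, N5 carries the formal positive charge and O8 the formal negative one. C4 also holds a benzene ring with a fluorine atom para to it. Each alkyne is terminal: C1 bears the hydrogen, C2 bears the changed group, and C2-C1 is the triple bond.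

The bond changes are the same in both members. C4-C2 forms and O8-C1 forms, joining the ends of the chain to the ends of the alkyne. No bond breaks as drawn. C4-N5 and C2-C1 stop being triple bonds and end up as ring bonds. The changed group therefore sits directly on a reacting atom: C2 takes the new bond to C4, while C1, with its hydrogen, takes the bond to O8.

Products: the trifluoromethyl member gives `Fc1ccc(-[c:4]2[n:5][o:8][cH:1][c:2]2C(F)(F)F)cc1`, the chloro member gives `Fc1ccc(-[c:4]2[n:5][o:8][cH:1][c:2]2Cl)cc1`. Each is an isoxazole, a ring of five atoms running C4, N5, O8, C1, C2. In each, the fluorophenyl group stays on C4, the varied group stands on C2 right next to it, and C1 keeps its hydrogen.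

No structure is optimised anew in the solvent model: the geometries are the gas-phase ones; the two barriers have the same kind of zero: the separated molecules; no lower barrier is named where the two lie within 1.0 kcal/mol; every barrier below is an electronic energy at B3LYP-D3(BJ)/def2-SVP.

In the gas phase, the trifluoromethyl member has a barrier of 6.7 kcal/mol and the chloro member one of 11.8 kcal/mol, a gap of 5.1 kcal/mol with the trifluoromethyl member as the lower.

For the trifluoromethyl member the barrier in a conductor-like polarizable continuum model of toluene is 7.8 kcal/mol, for the chloro member it is 12.8 kcal/mol: the trifluoromethyl member has the lower barrier, by 5.0 kcal/mol.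

Between the gas phase and the conductor-like model of toluene the two barriers move by +1.1 kcal/mol (the trifluoromethyl member) and +1.0 kcal/mol (the chloro member); taken as the chloro member's barrier less the trifluoromethyl member's, the gap is +5.1 kcal/mol in the gas phase and +5.0 kcal/mol in the conductor-like model of toluene, a move of 0.1 kcal/mol.

Among 182 counted pairs that 139 reactions of the class form, a barrier's move has a median size of 1.1 kcal/mol, a gap's move one of 0.2 kcal/mol, and eight of ten gaps move by no more than 0.5 kcal/mol; of the 99 pairs whose gap is called in the gas phase, the order in the conductor-like model of toluene is the same in 92, the reverse in none and too close to call in 7; this pair is one of those counted.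

With a further pair of the class in view, the gap in the gas phase stands for the gap in the conductor-like model of toluene, give or take 0.5 kcal/mol in eight cases of ten; a barrier by itself moves by 1.1 kcal/mol in the median, at least twice as far as a gap (0.2 kcal/mol); these numbers leave aside how near the continuum model comes to the truth.

Here the gap moves by 0.1 kcal/mol, which is within the allowance of 0.5 kcal/mol; the trifluoromethyl member has the lower barrier in the gas phase and in the conductor-like model of toluene alike: the order holds.

How often such an estimate holds was counted on some computed cases of the class; for further cases it may hold less often.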